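I start with the drawing: `CC(=O)[C:9]#[N+:8][N-:7]C.COC[C:1]#[CH:2]>>COC[c:1]1[n:7](C)[n:8][c:9](C(C)=O)[cH:2]1`. Left molecule first, `C[N-:7][N+:8]#[C:9]C(C)=O`. C9 carries an acetyl group. N7 carries a methyl group and the formal minus charge. N8 stands between them, bonded to both, and it has the formal plus charge. C9 and N8 share a triple bond. Now the other molecule, `[CH:2]#[C:1]COC`. C1 carries the methoxymethyl group. A methylene carbon joins C1 to the ether oxygen. C2 carries one hydrogen. C1 and C2 share a triple bond. As drawn, from left to right, this step is a 1,3-dipolar cycloaddition of a nitrile imine to an alkyne.

Then the right side, `COC[c:1]1[cH:2][c:9](C(C)=O)[n:8][n:7]1C`. I walk round its ring: C1, N7, N8, C9, C2. That ring has five atoms. Two bonds must form, C9-C2 and N7-C1. C9-N8 and C2-C1 are triple bonds on the left and ring bonds on the right. The acetyl group stays on C9, the methyl group on N7, the methoxymethyl group on C1. C2 keeps its hydrogen. C1 ends up next to N7, and C2 ends up next to C9, which leaves the methoxymethyl group and the methyl group on neighbouring ring atoms. I commit to that map.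

Next I need a convention for the numbers. Unless something else is named, an energy here is an electronic energy at B3LYP-D3(BJ)/def2-SVP in the gas phase and a barrier is counted from the complex of the two partners. By bond order is meant the Wiberg bond order in the IAO basis.

Now I go along the path from the reactant end. I look at C9-C2 and N7-C1. 2% into the stretch of the path in which the bonds change, the electronic energy at B3LYP-D3(BJ)/def2-SVP in the gas phase stands at 7.3 kcal/mol above the complex of the two partners; C9-C2 is 2.49 Å long (bond order 0.09), N7-C1 is 2.71 Å long (0.06).

Where does the transition state lie? The transition state is reached at 14% of the stretch of the path in which the bonds change. How high is it? The calculation gives a barrier of 8.3 kcal/mol at B3LYP-D3(BJ)/def2-SVP in the gas phase, in electronic energy, above the complex of the two partners, beside a barrier of 10.5 kcal/mol at ωB97M-V/def2-TZVP//B3LYP-D3(BJ)/def2-SVP in the gas phase, in electronic energy, above the complex of the two partners. How far have the two forming bonds come there? Early or late is judged here by the bond orders: on average the two forming bonds have come 12% of their way at the transition state (early under 40%, late over 60%), which makes it early; the place on the way, in per cent of the stretch, is a second measure.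

Now the order of events. Do C9-C2 and N7-C1 change together or one after the other? Along the path N7-C1 lags behind C9-C2. The path has a single stage.

I stay with C9-C2 and N7-C1 and move on along the path. 51% into the stretch of the path in which the bonds change, the electronic energy at B3LYP-D3(BJ)/def2-SVP in the gas phase stands at 19.9 kcal/mol below the complex of the two partners; C9-C2 is 1.62 Å long (bond order 0.92), N7-C1 is 2.31 Å long (0.48). From the point at 51% of that stretch the energy has 88.0 kcal/mol yet to fall to the minimum at the product end of the path. The step comes out with a -107.9 kcal/mol reaction energy at B3LYP-D3(BJ)/def2-SVP in the gas phase, in electronic energy, between the minima at the two ends of the path.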